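`C/[N:6]=[C:7](C)/[C:5](O)=[CH:3]\C`

The forecaster thought of a four-electron ring closure as soon as it saw the chain N6, C7, C5, C3 in `C/[N:6]=[C:7](C)/[C:5](O)=[CH:3]\C`. It reasoned that the two ends of the chain would twist toward one another until they could overlap. The forecaster assumed that the lone pair on nitrogen would give no help, since the closure would use the pi electrons.

What the drawing itself says: the reactant has a double bond from N6 to C7 and another from C5 to C3. C7 and C5 are joined by a single bond. C5 carries the hydroxyl group, C3 and C7 each carry a methyl group, and N6 carries a methyl group too. In the product `C[N:6]1[C:7](C)=[C:5](O)[CH:3]1C` the C3-N6 bond forms, so a ring of four atoms closes. C5-C3 drops to a single bond, C7-N6 drops to a single bond, and C5-C7 rises to a double bond. No bond breaks outright and no hydrogen moves.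

On the barrier, the forecaster expected a costly step. It reasoned that the small ring would make the product the poorer end in energy. The forecaster argued that the conjugated system would have to be given up while the ends were still only weakly bonded. It thought that the methyl groups would add to the cost, and it thought that the hydroxyl group on C5 would steady the open chain a bit more than the ring. From the poorer product the forecaster inferred that the transition state would be late, with the ring all but closed. For the forming bond it expected a distance near that of a stretched single bond.

Now the calculation. The path has a single stage, and the saddle point has a single imaginary frequency of 509i cm-1. The geometry there shows C3-N6 measuring 2.09 Å at the transition state, to be set beside C3-N6 measuring 1.52 Å at the product end of the path.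

For how far the bonding has gone I need a convention: the bond orders are of Wiberg's kind, in the IAO basis and the charges are IAO charges, at B3LYP-D3(BJ)/def2-SVP. The calculation gives a bond order of 0.54 for C3-N6 at the transition state and a bond order of 1.25 for C5-C3. The other two bonds of the ring show a bond order of 1.44 for C5-C7 and a bond order of 1.35 for C7-N6. In terms of progress, C3-N6 has made 54% of its change in bond order. The charges on the two ends are worth noting as well. C3 goes from a charge of -0.15 e on C3 at the reactant end of the path to a charge of -0.02 e on C3 at the transition state. N6 goes from a charge of -0.28 e on N6 at the reactant end of the path to a charge of -0.27 e on N6 at the transition state.

Energies next, with the convention stated once: the level is ωB97M-V/def2-TZVP//B3LYP-D3(BJ)/def2-SVP in the gas phase and the energies are given in electronic energy, unless something else is named; a barrier is counted from the minimum at the reactant end of the path. The calculation gives a 48.1 kcal/mol barrier in electronic energy above the minimum at the reactant end of the path at ωB97M-V/def2-TZVP//B3LYP-D3(BJ)/def2-SVP in the gas phase. For the whole step it gives a reaction energy of 13.7 kcal/mol in electronic energy between the minima at the two ends of the path at ωB97M-V/def2-TZVP//B3LYP-D3(BJ)/def2-SVP in the gas phase.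

Verdicts, item by item. On the forming bond: the blind forecast of 2.05 Å for C3-N6 at the transition state came out 0.04 Å too short, which counts as a hit. On the place of the saddle point along the path: the blind forecast that the transition state would be late does not hold: the transition state is central. On the height of the climb: the blind forecast of 42.0 kcal/mol for the barrier in electronic energy above the minimum at the reactant end of the path at ωB97M-V/def2-TZVP//B3LYP-D3(BJ)/def2-SVP in the gas phase came out 6.1 kcal/mol too low.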